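The bonds to be made and broken carry their labels in the drawing: `CC(C)(C)[B@H-:1](C)[N+:5](C)=[CH2:6]>>CC(C)(C)[B:1](C)[N:5](C)[CH3:6]`. On the left B1 holds a tert-butyl group, a methyl group, H1 and N5, and it bears the formal negative charge. N5 bears the formal positive charge, with a methyl group, B1 and a double bond to the methylene end C6. On the right the former H1 stands on C6, which is now a methyl group on N5, and both formal charges are gone. So one new bond has to form, H1-C6, and one has to break, B1-H1, and both of them involve the same hydrogen. C6-N5 drops to a single bond in the same step.

The step drawn here, read from left to right, is a hydride shift from boron to carbon in the Lewis adduct of a borane and an imine. The step starts from the Lewis adduct of the borane and the imine, and the B-N bond stays; the saddle point and the path are computed here for that adduct alone, in the gas phase.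

A chemist looking at this drawing has practical questions. How much energy does it take to carry H1 across from B1 to C6? How much comes back once the hydrogen has arrived? And how far does each answer differ with the level of theory, when the structures stay the same?

The saddle point and the minima on both sides were optimised at B3LYP-D3(BJ)/def2-SVP. Every other level below is a single point on those structures, with no new optimisation. The setting, unless another is named: electronic energy, B3LYP-D3(BJ)/def2-SVP, the gas phase, with a barrier measured from the reactant at its lowest located minimum.

For the move of H1, the calculation gives a 27.4 kcal/mol barrier at B3LYP-D3(BJ)/def2-SVP in the gas phase, in electronic energy, above the reactant at its lowest located minimum. The other side of the saddle point is the product, with a reaction energy of -29.7 kcal/mol at B3LYP-D3(BJ)/def2-SVP in the gas phase, in electronic energy, between the reactant and the product, each at its lowest located minimum.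

Start with the functional of the geometry and change only the basis set, to B3LYP-D3(BJ)/def2-TZVP. That single point returns a 27.8 kcal/mol barrier at B3LYP-D3(BJ)/def2-TZVP//B3LYP-D3(BJ)/def2-SVP in the gas phase, in electronic energy, above the reactant at its lowest located minimum. On the product side it has a reaction energy of -28.3 kcal/mol at B3LYP-D3(BJ)/def2-TZVP//B3LYP-D3(BJ)/def2-SVP in the gas phase, in electronic energy, between the reactant and the product, each at its lowest located minimum. In electronic energy in the gas phase, the change from B3LYP-D3(BJ)/def2-SVP to B3LYP-D3(BJ)/def2-TZVP//B3LYP-D3(BJ)/def2-SVP moves the barrier, counted from the reactant at its lowest located minimum, by 0.4 kcal/mol: the two values count as about the same.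

Next in line is M06-2X/def2-TZVP, a different functional on the basis set of the last single point. Its barrier comes out as a 27.5 kcal/mol barrier at M06-2X/def2-TZVP//B3LYP-D3(BJ)/def2-SVP in the gas phase, in electronic energy, above the reactant at its lowest located minimum. It closes the step with a reaction energy of -29.0 kcal/mol at M06-2X/def2-TZVP//B3LYP-D3(BJ)/def2-SVP in the gas phase, in electronic energy, between the reactant and the product, each at its lowest located minimum. In electronic energy in the gas phase, the change from B3LYP-D3(BJ)/def2-SVP to M06-2X/def2-TZVP//B3LYP-D3(BJ)/def2-SVP moves the barrier, counted from the reactant at its lowest located minimum, by 0.1 kcal/mol: the two values count as about the same.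

The final level, PBE0-D3(BJ)/def2-SVP, pairs yet another functional with the basis set of the geometry. Its single point yields a 25.8 kcal/mol barrier at PBE0-D3(BJ)/def2-SVP//B3LYP-D3(BJ)/def2-SVP in the gas phase, in electronic energy, above the reactant at its lowest located minimum. The product side stands at a reaction energy of -31.2 kcal/mol at PBE0-D3(BJ)/def2-SVP//B3LYP-D3(BJ)/def2-SVP in the gas phase, in electronic energy, between the reactant and the product, each at its lowest located minimum. In electronic energy in the gas phase, the change from B3LYP-D3(BJ)/def2-SVP to PBE0-D3(BJ)/def2-SVP//B3LYP-D3(BJ)/def2-SVP lowers the barrier, counted from the reactant at its lowest located minimum, by 1.6 kcal/mol.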